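Read the structures as drawn. In `C[NH:6]CCNO` the nitrogen N6 carries a methyl group, the hydrogen H6 and a chain of two methylene groups that ends in a hydroxylamine unit. The partner `[N:9]#[N:2]` is nothing but N9 and N2 joined by a triple bond.

What has to change to reach `C[N:6](CCNO)/[N:9]=[N:2]\[H]`? N6-N9 forms and N2-H6 forms, while N6-H6 breaks. N9-N2, drawn triple at the start, is drawn double in the product. The methyl group and the chain stay on N6 throughout, and the hydroxylamine end takes no part.

What shape does the saddle point take? The reacting atoms N6, N9, N2 and H6 form a ring of four atoms there. Its geometry, like the geometries of the minima on both sides, was optimised at B3LYP-D3(BJ)/def2-SVP in the gas phase; every other level is a single point on those geometries.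

How high is the barrier, and how does the number differ from one level to another? A convention comes before any energy: what follows is electronic energy at B3LYP-D3(BJ)/def2-SVP in the gas phase wherever nothing else is named, with each barrier counted from the separated molecules.

What does leaving out the dispersion term do to the number? In electronic energy in the gas phase, the change from B3LYP-D3(BJ)/def2-SVP to B3LYP/def2-SVP//B3LYP-D3(BJ)/def2-SVP raises the barrier, counted from the separated molecules, by 3.4 kcal/mol.

And the step to the remaining level, with its own basis set? In electronic energy in the gas phase, the change from B3LYP-D3(BJ)/def2-SVP to ωB97M-V/def2-TZVP//B3LYP-D3(BJ)/def2-SVP raises the barrier, counted from the separated molecules, by 11.4 kcal/mol.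

Which barriers stand behind these shifts? For the addition of N6 and H6 across the two nitrogen atoms of the partner, with the saddle point and the minima on both sides kept as optimised at B3LYP-D3(BJ)/def2-SVP, the barrier in electronic energy above the separated molecules in the gas phase comes to 87.8 kcal/mol at B3LYP-D3(BJ)/def2-SVP, 91.2 kcal/mol at B3LYP/def2-SVP and 99.1 kcal/mol at ωB97M-V/def2-TZVP.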